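Bonds to make in `CC(=O)O/[CH:9]=[CH:2]/[CH:8]=[CH2:4].c1ccc([CH:3]=[S:5])cc1>>CC(=O)O[C@@H:9]1[CH:2]=[CH:8][CH2:4][C@@H:3](c2ccccc2)[S:5]1`: C4-C3 and C9-S5, with none broken outright. As drawn, from left to right, this step is a hetero-Diels-Alder reaction of a diene with a thiocarbonyl compound. The diene, `CC(=O)O/[CH:9]=[CH:2]/[CH:8]=[CH2:4]`, is an open chain of four carbons in the order C9, C2, C8, C4, with its double bonds at C2-C9 and C4-C8. C4 is the methylene end and bears two hydrogens. C9 is the other end: it bears one hydrogen and the oxygen of an acetate group, and the C2-C9 double bond is drawn trans. The partner, `c1ccc([CH:3]=[S:5])cc1`, is thiobenzaldehyde: C3 bears one hydrogen and a phenyl ring, and it is double-bonded to S5, a terminal sulfur. The new C4-C3 bond joins the methylene end of the diene to the thiocarbonyl carbon, and the new C9-S5 bond joins the acetate-bearing end to the sulfur. C3-S5 drops to a single bond. C2-C9 and C4-C8 each drop to a single bond, and C8-C2 rises to a double bond. What is new in the product, `CC(=O)O[C@@H:9]1[CH:2]=[CH:8][CH2:4][C@@H:3](c2ccccc2)[S:5]1`, is a six-membered ring of five carbons and one sulfur. In that ring C9 now bears the acetate oxygen, one hydrogen and S5, while C3 bears the phenyl ring, one hydrogen, S5 and C4. Both C9 and C3 are stereocentres, each drawn with a defined configuration. Gas phase, electronic energies, barriers from the separated molecules; the geometries come from B3LYP-D3(BJ)/def2-SVP. Between B3LYP-D3(BJ)/def2-SVP and ωB97M-V/def2-TZVP this step's barrier moves by +5.5 kcal/mol: from 3.3 kcal/mol to 8.8 kcal/mol. The moves of 148 steps computed alike in its class have the median +6.1 kcal/mol; eight of ten of those steps lie between +3.9 kcal/mol and +7.2 kcal/mol: this step lies inside that span. The barrier at ωB97M-V/def2-TZVP of a next step computed alike is estimated by its barrier at B3LYP-D3(BJ)/def2-SVP with the class's median added, give or take 2.2 kcal/mol: eight of ten or more of the steps counted came within the allowance. With nothing added this step's barriers at B3LYP-D3(BJ)/def2-SVP and at ωB97M-V/def2-TZVP lie 5.5 kcal/mol apart; with the median added the sum reads 9.4 kcal/mol and misses by 0.6 kcal/mol: within the allowance. This step is one of the 148 steps counted.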